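A methyl group and an amino group sit on two of the reacting ring carbons of this lactone: `C[C@H:6]1[C:1](=O)[O:3][C@@H:7]1N>>C/[CH:6]=[CH:7]/N.O=[C:1]=[O:3]`. A carbon-carbon bond breaks, a carbon-oxygen bond breaks, a carbon-carbon single bond becomes a double bond and a carbon-oxygen single bond becomes a double bond: this pattern the step shares with the other members of its class, steps that start from one molecule, all from two public data sets, all recomputed at one level. The class takes in which changing bonds share an atom and leaves out all else in a structure; in size the members go up to 9 non-hydrogen atoms.

The starting molecule `C[C@H:6]1[C:1](=O)[O:3][C@@H:7]1N` is a four-membered lactone, and its ring runs C6, C1, O3, C7 and back to C6. C1 is the carbonyl carbon: it carries the exocyclic oxygen by a double bond and has O3 and C6 as its ring neighbours. C6 bears the methyl group and one hydrogen. C7 bears the amino group and one hydrogen, and it stands between O3 and C6. Both C6 and C7 are drawn as stereocentres. The ring comes apart across two opposite sides: C6-C1 breaks and C7-O3 breaks. C7-C6 rises to a double bond, and C1-O3 rises to a double bond. At the saddle point the reacting atoms form a ring of four atoms. One molecule gives two: carbon dioxide `O=[C:1]=[O:3]`, which holds C1 and O3, and the enamine `C/[CH:6]=[CH:7]/N`, whose new trans double bond joins C6, with its methyl group and hydrogen, to C7, with its amino group and hydrogen.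

Measured from the minimum at the reactant end of the path, the two barriers share one level, B3LYP-D3(BJ)/def2-SVP in the gas phase, which also gave geometries and harmonic frequencies; in this class one molecule passes through the saddle point. At absolute zero the vibrations still hold energy, the zero-point energy; its change up to the saddle point corrects the electronic barrier. -1.8 kcal/mol: that is the correction of this step, whose barrier is 17.9 kcal/mol in electronic energy and 16.1 kcal/mol with zero-point energy. -3.1 kcal/mol is the median correction over 90 of the class's steps, and -4.0 kcal/mol to -2.4 kcal/mol holds four in five of them; the step told here lies over that range. To estimate a further step of this class, take 3.1 kcal/mol off its electronic barrier and expect to be within 0.9 kcal/mol, as for at least four in five counted steps. What the median correction gives here, 14.8 kcal/mol, misses the computed 16.1 kcal/mol by 1.3 kcal/mol: outside the margin.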